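How high is the barrier for `COC[C:5](=[CH2:3])[CH2:6][O:1][C:2](OC)=[S:7]>>COC[C:5]([CH2:3][S:7][C:2](OC)=[O:1])=[CH2:6]`, and what does its transition state look like?

Let us take this the way a forecaster did, with the structures alone. On seeing them, the forecaster thought that S7 would reach for C3 as O1-C6 let go, all in one shift across six atoms.

Before we follow that thought, look at what is drawn on the left. C2 carries S7 by a double bond, and it also carries a methoxy group and O1. O1 is joined to C6, C6 is joined to C5, and C5 holds the double bond to C3 along with a methoxymethyl group. On the right, S7 is joined to C3 and O1 has lost its link to C6. So S7-C3 forms and O1-C6 breaks in the same step. The drawing asks for more as well: C2-O1 rises to a double bond, S7-C2 drops to a single bond, C6-C5 rises to a double bond and C5-C3 drops to a single bond.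

Now back to the forecaster, starting with the barrier. The forecaster reasoned that the methoxy group on C2 would make C2 somewhat less electrophilic and would raise the barrier slightly. It thought that the methoxymethyl group on C5 would hardly touch the electronics of the shift. The forecaster reasoned that gentle heating should be enough for a shift of this kind, and it guessed a barrier to match.

Then came the geometry. The forecaster reasoned that a large, polarizable sulfur would keep the S7-C3 contact long at the transition state. It expected O1-C6 to be stretched past its normal length. The forecaster concluded that the two changes would be comparably advanced against their own equilibrium lengths and that the transition state would be central.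

Now let us go through the calculation, one item at a time. The step drawn here, read from left to right, is a concerted [3,3] rearrangement of an O-allylic thiono compound to the S-allylic thiolo compound.

Take the new bond. The product has an S7-C3 distance of 1.84 Å at the product end of the path. The saddle point has an S7-C3 distance of 2.64 Å at the transition state. The forecast of 2.55 Å for S7-C3 came out 0.09 Å too short, which counts as a hit.

Next take the bond that breaks. The reactant has an O1-C6 distance of 1.45 Å at the reactant end of the path. The saddle point has an O1-C6 distance of 1.93 Å at the transition state. The forecast of 2.05 Å for O1-C6 came out 0.12 Å too long, which counts as a hit.

At the saddle point the reacting atoms form a ring of six atoms in a chair, lying roughly as in the chair form of cyclohexane and not as in its boat form.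

How far has each bond come by then? Here charges are IAO charges and bond orders are Wiberg bond orders in the IAO basis, at B3LYP-D3(BJ)/def2-SVP. The new bond shows an S7-C3 bond order of 0.27 at the transition state, and the breaking one shows an O1-C6 bond order of 0.40. S7-C3 stands at 27% of its change in bond order, and O1-C6 stands at 55% of its change in bond order. So the two changes are less evenly advanced than the forecaster expected. On average the two forming and breaking bonds stand at 41% of their change in bond order, with a synchronicity of 0.67 at the transition state. The blind forecast that the transition state would be central holds: this is a central transition state. Along the path the bonds change in one stage, and at the transition state, S7-C3 is less advanced than O1-C6.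

The remaining bonds of the ring complete the view of the saddle point. On the side of the heteroatoms it has a C2-O1 bond order of 1.41 at the transition state beside an S7-C2 bond order of 1.35. On the carbon side it has a C6-C5 bond order of 1.33 beside a C5-C3 bond order of 1.57.

Charges come next, each atom at both points. The oxygen starts from a charge of -0.29 e on O1 at the reactant end of the path and reaches a charge of -0.41 e on O1 at the transition state. The sulfur starts from a charge of -0.22 e on S7 at the reactant end of the path and reaches a charge of -0.22 e on S7 at the transition state.

That leaves your question about height. What follows is free energy (low modes after Grimme, 1 atm) at ωB97M-V/def2-TZVP on geometries from B3LYP-D3(BJ)/def2-SVP in the gas phase wherever nothing else is named, with each barrier counted from the reactant at its lowest located minimum. Between the two sides the calculation has a reaction energy of -18.0 kcal/mol in free energy (low modes after Grimme, 1 atm) between the separate, relaxed molecules of the two sides at ωB97M-V/def2-TZVP//B3LYP-D3(BJ)/def2-SVP in the gas phase. The climb to the saddle point comes out as a barrier of 30.8 kcal/mol in free energy (low modes after Grimme, 1 atm) above the reactant at its lowest located minimum at ωB97M-V/def2-TZVP//B3LYP-D3(BJ)/def2-SVP in the gas phase. The blind forecast of 27.0 kcal/mol for the barrier in free energy (low modes after Grimme, 1 atm) above the reactant at its lowest located minimum at ωB97M-V/def2-TZVP//B3LYP-D3(BJ)/def2-SVP in the gas phase came out 3.8 kcal/mol too low.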